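Take the step as drawn, `COC(OC)[C@H:5]([CH:4]=[CH2:3])[O:9][C:2](OC)=[CH2:6]>>COC(OC)/[CH:5]=[CH:4]/[CH2:3][CH2:6][C:2](OC)=[O:9]`: the bond C6-C3 has to be made and the bond O9-C5 has to be broken.

As drawn, from left to right, this step is a Claisen-type [3,3]-sigmatropic rearrangement of an allyl vinyl or allyl aryl ether, sulfide or amine.

Start with the reactant, `[CH2:3]=[CH:4][C@H:5]([O:9][C:2](=[CH2:6])OC)C(OC)OC`. C5 carries O9, a carbon with two methoxy groups, and C4, which is double-bonded to the end carbon C3. O9 is also joined to C2, and C2 holds a methoxy group and the methylene end C6, drawn double-bonded to it. The new bond C6-C3 therefore joins the two ends of the chain, and the loss of O9-C5 separates the oxygen from C5. The other bonds in the chain have to change as well. C2-O9 rises to a double bond, and C2 becomes the carbon of a methyl ester group. C6-C2 drops to a single bond. C4-C3 drops to a single bond, and C5-C4 rises to a double bond, which now carries the carbon with two methoxy groups.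

The saddle point and the minima on both sides were optimised at B3LYP-D3(BJ)/def2-SVP, and every other level here is a single point on those structures. At the saddle point the reacting atoms form a ring of six atoms, in a boat shape. The drawing gives the atoms and the bonds, and the questions start there. How high is the barrier at the level of the geometry? What does each other level give on those structures? By how much does each of those barriers differ from the first one?

Unless something else is named, an energy here is an electronic energy at B3LYP-D3(BJ)/def2-SVP in the gas phase and a barrier is counted from the reactant at its lowest located minimum. The optimised structures themselves give a barrier of 19.3 kcal/mol in electronic energy above the reactant at its lowest located minimum at B3LYP-D3(BJ)/def2-SVP in the gas phase. A different basis set yields a barrier of 17.9 kcal/mol in electronic energy above the reactant at its lowest located minimum at B3LYP-D3(BJ)/6-31G(d)//B3LYP-D3(BJ)/def2-SVP in the gas phase. The next single point brings a barrier of 22.4 kcal/mol in electronic energy above the reactant at its lowest located minimum at PBE0-D3(BJ)/def2-TZVP//B3LYP-D3(BJ)/def2-SVP in the gas phase. Another one comes to a barrier of 26.2 kcal/mol in electronic energy above the reactant at its lowest located minimum at M06-2X/6-311+G(d,p)//B3LYP-D3(BJ)/def2-SVP in the gas phase. The final single point arrives at a barrier of 26.1 kcal/mol in electronic energy above the reactant at its lowest located minimum at ωB97M-V/def2-TZVP//B3LYP-D3(BJ)/def2-SVP in the gas phase.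

Now the energy between the two ends of the step, taken level by level in the same order. The optimised structures give a reaction energy of -37.5 kcal/mol in electronic energy between the reactant and the product, each at its lowest located minimum at B3LYP-D3(BJ)/def2-SVP in the gas phase. The different basis set yields a reaction energy of -39.5 kcal/mol in electronic energy between the reactant and the product, each at its lowest located minimum at B3LYP-D3(BJ)/6-31G(d)//B3LYP-D3(BJ)/def2-SVP in the gas phase. The next single point brings a reaction energy of -38.4 kcal/mol in electronic energy between the reactant and the product, each at its lowest located minimum at PBE0-D3(BJ)/def2-TZVP//B3LYP-D3(BJ)/def2-SVP in the gas phase. Another one comes to a reaction energy of -36.3 kcal/mol in electronic energy between the reactant and the product, each at its lowest located minimum at M06-2X/6-311+G(d,p)//B3LYP-D3(BJ)/def2-SVP in the gas phase. The final single point arrives at a reaction energy of -37.3 kcal/mol in electronic energy between the reactant and the product, each at its lowest located minimum at ωB97M-V/def2-TZVP//B3LYP-D3(BJ)/def2-SVP in the gas phase.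

That leaves the barriers set against the level of the geometry, one single point at a time. Beginning with the different basis set, from B3LYP-D3(BJ)/def2-SVP to B3LYP-D3(BJ)/6-31G(d)//B3LYP-D3(BJ)/def2-SVP the barrier, counted from the reactant at its lowest located minimum, falls by 1.4 kcal/mol; both barriers are in electronic energy in the gas phase. For the next single point, from B3LYP-D3(BJ)/def2-SVP to PBE0-D3(BJ)/def2-TZVP//B3LYP-D3(BJ)/def2-SVP the barrier, counted from the reactant at its lowest located minimum, rises by 3.1 kcal/mol; both barriers are in electronic energy in the gas phase. For the one after it, from B3LYP-D3(BJ)/def2-SVP to M06-2X/6-311+G(d,p)//B3LYP-D3(BJ)/def2-SVP the barrier, counted from the reactant at its lowest located minimum, rises by 6.9 kcal/mol; both barriers are in electronic energy in the gas phase. And for the final one, from B3LYP-D3(BJ)/def2-SVP to ωB97M-V/def2-TZVP//B3LYP-D3(BJ)/def2-SVP the barrier, counted from the reactant at its lowest located minimum, rises by 6.8 kcal/mol; both barriers are in electronic energy in the gas phase.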